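What can be trusted before any calculation is what the drawings show. The 4-pyridyl member is `C/[CH:2]=[CH:3]/[CH2:9][O:7]/[CH:4]=[CH:6]\c1ccncc1` and the cyclopropyl member is `C/[CH:2]=[CH:3]/[CH2:9][O:7]/[CH:4]=[CH:6]\C1CC1`. The two differ at one place only: the group on C6. Everything else is shared. A methyl group sits on C2, C3 stands next to it, and C9 links C3 to O7, which is joined to C4, the neighbour of C6. One bond forms and one breaks in each member: C6-C2 forms and O7-C9 breaks. Meanwhile C4-O7 rises to a double bond and C9-C3 rises to a double bond, and C6-C4 drops to a single bond and C3-C2 drops to a single bond. The varied group therefore stands directly on an atom that gains a bond, and the methyl group stands on the partner atom of that new bond. The reacting atoms form a ring of six atoms, a boat in both transition states.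

What would one expect from the structures alone? The forecaster reasoned that the breaking carbon-oxygen bond would leave C6 with partial negative and partial radical character. It reasoned that a 4-pyridyl ring should spread both through its pi system. The forecaster judged that a cyclopropyl group would offer little help with negative charge on C6. The forecaster expected the 4-pyridyl member to have the lower barrier by a gap that it put in figures.

The level is ωB97M-V/def2-TZVP//B3LYP-D3(BJ)/def2-SVP in the gas phase and the energies are given in electronic energy, unless something else is named; a barrier is counted from the reactant at its lowest located minimum. The blind forecast that the 4-pyridyl member would have the lower barrier holds: the barrier in electronic energy above the reactant at its lowest located minimum at ωB97M-V/def2-TZVP//B3LYP-D3(BJ)/def2-SVP in the gas phase for the cyclopropyl member, 36.0 kcal/mol, is higher than that for the 4-pyridyl member, 34.0 kcal/mol. As for the size of the gap, the blind forecast of 2.0 kcal/mol for the gap by which the 4-pyridyl member would lie below the other, both barriers taken in electronic energy above the reactant at its lowest located minimum at ωB97M-V/def2-TZVP//B3LYP-D3(BJ)/def2-SVP in the gas phase, came out exactly right, which counts as a hit. The barrier in electronic energy above the reactant at its lowest located minimum at ωB97M-V/def2-TZVP//B3LYP-D3(BJ)/def2-SVP in the gas phase of the 4-pyridyl member lies 2.0 kcal/mol below that of the cyclopropyl member.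

A barrier alone says nothing about the bonds, and each transition state has to be examined on its own. Bond orders are Wiberg bond orders in the IAO basis and charges are IAO charges, at B3LYP-D3(BJ)/def2-SVP. The group stands on C6, one end of the forming bond. How long is C6-C2 at each saddle point? In the optimised structures, C6-C2 at the transition state of the 4-pyridyl member, 2.57 Å, is longer than that bond at the transition state of the cyclopropyl member, 2.53 Å. And the bond that breaks, O7-C9? There the calculation has it that O7-C9 at the transition state of the cyclopropyl member, 2.09 Å, is shorter than that bond at the transition state of the 4-pyridyl member, 2.15 Å.

Two lengths do not yet say which bond has come further within one molecule. At the transition state of the 4-pyridyl member, O7-C9 is further along than C6-C2. At the transition state of the cyclopropyl member, O7-C9 is further along than C6-C2. And where does each saddle point stand between reactant and product? The transition state is central in both members.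

What charge sits on the two atoms of the forming bond? The calculation finds that the charge on C6 at the transition state of the cyclopropyl member, -0.17 e, is more positive than that at the transition state of the 4-pyridyl member, -0.20 e. At the other end, the charge on C2 at the transition state of the 4-pyridyl member, -0.03 e, is more positive than that at the transition state of the cyclopropyl member, -0.06 e. And at the two ends of the breaking bond? The two members are about the same in the charge on O7 and the charge on C9, all at the transition state.

Where does the step end? The reaction energy in electronic energy between the separate, relaxed molecules of the two sides at ωB97M-V/def2-TZVP//B3LYP-D3(BJ)/def2-SVP in the gas phase for the 4-pyridyl member, -13.5 kcal/mol, is higher than that for the cyclopropyl member, -15.5 kcal/mol.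

One question remains: how much of the barrier gap hangs on the level of the energies? With the geometry's own functional and basis, the barrier in electronic energy above the reactant at its lowest located minimum at B3LYP-D3(BJ)/def2-SVP in the gas phase for the 4-pyridyl member, 27.0 kcal/mol, is lower than that for the cyclopropyl member, 29.0 kcal/mol.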